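How high is the barrier of this step, and by how much does that number differ from one level of theory to the next? The step as drawn is `O=C1CC[N+:5](=[CH2:4])[N-:9]1.c1coc([C:6]#[CH:2])c1>>O=C1CC[N:5]2[CH2:4][CH:2]=[C:6](c3ccco3)[N:9]12`. In the cyclic molecule the methylene carbon C4 stands on the positively charged N5, and N5 is bonded within the ring to the negatively charged N9, which has the ring's carbonyl group next to it. In the alkyne, C2 carries a hydrogen and C6 carries the furan ring. C4-C2 and N9-C6 are the two new bonds, and they close a new ring of N5, C4, C2, C6 and N9. C4-N5 drops to a single bond, and C2-C6 drops to a double bond. The step drawn here, read from left to right, is a 1,3-dipolar cycloaddition of an azomethine imine to an alkyne.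

The saddle point and the minima on both sides were optimised at B3LYP-D3(BJ)/def2-SVP in gas phase, and each other level named below is a single point on those geometries. Two questions are open. How high is the saddle point above the separated molecules at the level of the geometry, and what reaction energy goes with it? And what does each single point give in their place?

Unless something else is named, an energy here is an electronic energy at B3LYP-D3(BJ)/def2-SVP in the gas phase and a barrier is counted from the separated molecules. The calculation gives a barrier of 3.7 kcal/mol in electronic energy above the separated molecules at B3LYP-D3(BJ)/def2-SVP in the gas phase. For the whole step it finds a reaction energy of -62.9 kcal/mol in electronic energy between the separate, relaxed molecules of the two sides at B3LYP-D3(BJ)/def2-SVP in the gas phase.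

The single points start with B3LYP-D3(BJ)/6-31G(d), which changes the basis set. The step then shows a barrier of 2.6 kcal/mol in electronic energy above the separated molecules at B3LYP-D3(BJ)/6-31G(d)//B3LYP-D3(BJ)/def2-SVP in the gas phase. The matching figure for the whole step is a reaction energy of -61.8 kcal/mol in electronic energy between the separate, relaxed molecules of the two sides at B3LYP-D3(BJ)/6-31G(d)//B3LYP-D3(BJ)/def2-SVP in the gas phase. Set against B3LYP-D3(BJ)/def2-SVP, B3LYP-D3(BJ)/6-31G(d)//B3LYP-D3(BJ)/def2-SVP lowers the barrier, counted from the separated molecules, by 1.1 kcal/mol; both barriers are in electronic energy in the gas phase.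

A second functional enters with PBE0-D3(BJ)/def2-TZVP, which also carries another basis set. The calculation now arrives at a barrier of 6.2 kcal/mol in electronic energy above the separated molecules at PBE0-D3(BJ)/def2-TZVP//B3LYP-D3(BJ)/def2-SVP in the gas phase. The whole step comes to a reaction energy of -63.2 kcal/mol in electronic energy between the separate, relaxed molecules of the two sides at PBE0-D3(BJ)/def2-TZVP//B3LYP-D3(BJ)/def2-SVP in the gas phase. Set against B3LYP-D3(BJ)/def2-SVP, PBE0-D3(BJ)/def2-TZVP//B3LYP-D3(BJ)/def2-SVP raises the barrier, counted from the separated molecules, by 2.5 kcal/mol; both barriers are in electronic energy in the gas phase.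

A third functional is taken with three basis sets, in the sequence ωB97X-D/def2-SVP, ωB97X-D/6-311+G(d,p) and ωB97X-D/def2-TZVP. The sequence opens with a barrier of 7.2 kcal/mol in electronic energy above the separated molecules at ωB97X-D/def2-SVP//B3LYP-D3(BJ)/def2-SVP in the gas phase. Beside it stands a reaction energy of -69.4 kcal/mol in electronic energy between the separate, relaxed molecules of the two sides at ωB97X-D/def2-SVP//B3LYP-D3(BJ)/def2-SVP in the gas phase. Set against B3LYP-D3(BJ)/def2-SVP, ωB97X-D/def2-SVP//B3LYP-D3(BJ)/def2-SVP raises the barrier, counted from the separated molecules, by 3.5 kcal/mol; both barriers are in electronic energy in the gas phase.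

Second in the sequence comes a barrier of 9.3 kcal/mol in electronic energy above the separated molecules at ωB97X-D/6-311+G(d,p)//B3LYP-D3(BJ)/def2-SVP in the gas phase. The whole step has a reaction energy of -60.8 kcal/mol in electronic energy between the separate, relaxed molecules of the two sides at ωB97X-D/6-311+G(d,p)//B3LYP-D3(BJ)/def2-SVP in the gas phase. Set against B3LYP-D3(BJ)/def2-SVP, ωB97X-D/6-311+G(d,p)//B3LYP-D3(BJ)/def2-SVP raises the barrier, counted from the separated molecules, by 5.6 kcal/mol; both barriers are in electronic energy in the gas phase.

Third in the sequence comes a barrier of 11.1 kcal/mol in electronic energy above the separated molecules at ωB97X-D/def2-TZVP//B3LYP-D3(BJ)/def2-SVP in the gas phase. With it goes a reaction energy of -59.3 kcal/mol in electronic energy between the separate, relaxed molecules of the two sides at ωB97X-D/def2-TZVP//B3LYP-D3(BJ)/def2-SVP in the gas phase. Set against B3LYP-D3(BJ)/def2-SVP, ωB97X-D/def2-TZVP//B3LYP-D3(BJ)/def2-SVP raises the barrier, counted from the separated molecules, by 7.4 kcal/mol; both barriers are in electronic energy in the gas phase.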